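Start with the drawing: `COc1ccc(-c2cc[c:2]([N:6]=[N+:4]=[N-:8])[n:7]c2)cc1`. An azide group hangs on C2 of a pyridine ring. It is attached through N6, with N4 in the middle of the chain and N8 at its free end. Right beside C2 in the ring stands the pyridine nitrogen, N7, which carries no substituent. The azide is the one group on C2, whose other carbon neighbour in the ring bears a single hydrogen. The other neighbour of N7 is likewise a ring carbon with a single hydrogen. The one further substituent on the pyridine is a phenyl ring with a methoxy group para to the link between the two rings. That aryl group stands on the ring carbon across from C2, meta to N7, so neither reacting centre carries it directly.

All of this happens inside one molecule: there is no second reactant to bring in, and nothing leaves. N7-N8 forms, tying the free end of the azide to the ring nitrogen. That is the one new bond as drawn, and no bond breaks as drawn. C2-N6 gains double-bond character.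

The product is `COc1ccc(-c2cc[c:2]3[n:6][n:4][n:8][n:7]3c2)cc1`, with the same atoms as the starting material. A new five-membered ring of four nitrogens and one carbon is now fused to the old six-membered ring. C2 and N7 are the two atoms shared by both rings, and N6, N4 and N8 make up the rest of the new ring. The methoxyphenyl group stays on the same carbon of the six-membered ring, and the methoxy group stays on its phenyl ring.

As drawn, this reaction is an azide-tetrazole ring closure; a card of that class is counted over 53 such reactions that we have computed ourselves, each with a path that joins its two ends; all of them start from a 2-azidopyridine with a group at position 5. A barrier counts from the minimum at the reactant end of the path; all energies are electronic, at ωB97M-V/def2-TZVP//B3LYP-D3(BJ)/def2-SVP in the gas phase. The card's median barrier is 20.2 kcal/mol, and eight of ten of its barriers lie between 19.9 kcal/mol and 20.5 kcal/mol. Tried on its own members, each left out in turn, the median of the others misses the calculated barrier by 0.2 kcal/mol on the mean; 100% of these estimates lie within two kcal/mol. Left out in its turn, this reaction is given 20.2 kcal/mol. The calculation gives a barrier of 20.0 kcal/mol. Against the card's middle eight tenths this barrier lies at the span's lower edge. The estimate missed by 0.2 kcal/mol, too high; that is about as large as the card's mean error of 0.2 kcal/mol. At the saddle point, N7-N8 measures 1.97 Å to 1.98 Å in eight of ten of the card's reactions, 1.98 Å by the card's estimate and 1.98 Å in the calculation. By how far its bonds have changed, this is an early transition state.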